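I start with what sits on the reacting atoms in `CNC(=O)[C:4](COC/[CH:6]=[CH:8]/[CH:2]=[CH2:3])=[CH2:7]>>CNC(=O)[C@@:4]12COC[C@@H:6]1[CH:8]=[CH:2][CH2:3][CH2:7]2`. C4 carries the amide group and a methylene of the chain. C7, its double-bond partner, is a bare methylene end. C6 carries the other methylene of that chain and is double-bonded to C8. C8 is joined to C2, and C2 is double-bonded to C3, a methylene end too. So a methylene, an oxygen and a methylene link C4 to C6.

Two bonds must form: C3-C7 and C6-C4. C3-C2 drops to a single bond. C8-C6 drops to a single bond. C7-C4 drops to a single bond. C2-C8 rises to a double bond. The drawn product holds a six-membered carbon ring fused to a five-membered ring with the oxygen in it. I commit to that list.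

As drawn, from left to right, this step is an intramolecular Diels-Alder reaction.

Next, what would one expect from these structures? The forecaster reasoned that the amide group would polarize the C4-C7 double bond and make C7 the carbon that C3 reaches most readily. It reasoned that C3-C7 would join two unhindered terminal carbons. C6-C4 should lag, since it would have to build a quaternary centre at C4 and close the five-membered ring. The forecaster expected C3-C7 to change before C6-C4. It expected both bonds to be partly formed at the transition state, with a single stage and no intermediate along the path. The forecaster thought the linking chain would lower the barrier. It thought the cost of bringing the extended reactant into the reacting geometry would raise the barrier. The transition state should lie about midway between reactant and product.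

Now I turn to the calculation. Unless the sentence names something else, read every energy as electronic energy at B3LYP-D3(BJ)/def2-SVP in the gas phase and every barrier as measured from the minimum at the reactant end of the path. By bond order is meant the Wiberg bond order in the IAO basis, by charge the IAO charge.

Where does the transition state lie? 42% of the stretch of the path in which the bonds change lies before the transition state. I look at C3-C7 and C6-C4 at that place: at 42% of the stretch of the path in which the bonds change, the electronic energy at B3LYP-D3(BJ)/def2-SVP in the gas phase is 14.6 kcal/mol above the minimum at the reactant end of the path, with C3-C7 at 2.15 Å (bond order 0.41), C6-C4 at 2.38 Å (0.25).

How high is the climb? The computed climb comes out as an 18.9 kcal/mol barrier at ωB97M-V/def2-TZVP//B3LYP-D3(BJ)/def2-SVP in the gas phase, in electronic energy, above the minimum at the reactant end of the path. The path itself has a 14.6 kcal/mol barrier at B3LYP-D3(BJ)/def2-SVP in the gas phase, in electronic energy, above the minimum at the reactant end of the path. The blind forecast of 24.0 kcal/mol for the barrier in electronic energy above the minimum at the reactant end of the path at B3LYP-D3(BJ)/def2-SVP in the gas phase turned out 9.4 kcal/mol too high.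

As for the place of the saddle point, the blind forecast that the transition state would be central does not hold: early or late is judged here by the bond orders: on average the two forming bonds have come 33% of their way at the transition state (early under 40%, late over 60%), which makes it early; the place on the way, in per cent of the stretch, is a second measure.

Which of C3-C7 and C6-C4 moves first? The blind forecast that C3-C7 would change before C6-C4 along the path has the numbers leaning its way: they put C3-C7 ahead, though not by enough on every measure for a firm call.

The forecast that the path would run in one stage holds: the path has a single stage.

I look again at C3-C7 and C6-C4: at 76% of the stretch of the path in which the bonds change, the electronic energy at B3LYP-D3(BJ)/def2-SVP in the gas phase is 5.6 kcal/mol below the minimum at the reactant end of the path, with C3-C7 at 1.70 Å (bond order 0.90), C6-C4 at 2.06 Å (0.68).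

The path goes on beyond the point at 76% of that stretch: the energy there is still 30.1 kcal/mol above the minimum at the product end of the path. The calculation gives a -35.7 kcal/mol reaction energy at B3LYP-D3(BJ)/def2-SVP in the gas phase, in electronic energy, between the minima at the two ends of the path.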